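Start with the bonds: in `COC(=O)[C:8]([CH2:3][CH2:2][C:4](OC)=[CH2:5])=[CH2:1]>>COC(=O)[C:8](=[CH2:3])[CH2:1][CH2:5][C:4](OC)=[CH2:2]`, C5-C1 has to form and C2-C3 has to break. What happens to the rest of the chain? Read along it and you will see. C8 carries the ester group and a double bond to C1, C4 carries the methoxy group and a double bond to C5, and the pair C3 and C2 links C8 to C4. As drawn, C3-C8 rises to a double bond and C4-C2 rises to a double bond, while C8-C1 drops to a single bond and C5-C4 drops to a single bond. Check the product: the ester group stays on C8 and the methoxy group stays on C4.

The step drawn here, read from left to right, is a Cope rearrangement. The molecules on the two sides of this step are the same, though atoms have changed places: the step is degenerate.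

What is still open for you? How high is the saddle point between the two sides, what is the energy difference between those sides, and how far do these numbers differ from level to level? Where do the structures come from? The saddle point and the minima on both sides were optimised at B3LYP-D3(BJ)/def2-SVP, and every other level you meet today is a single point on those geometries. At that saddle point the reacting atoms form a ring of six atoms, and its shape is a boat.

Before any number, one convention: unless something else is named, an energy here is an electronic energy at B3LYP-D3(BJ)/def2-SVP in the gas phase and a barrier is counted from the reactant at its lowest located minimum.

How high is the saddle point at the geometry's own level? The calculation gives a 31.2 kcal/mol barrier in electronic energy above the reactant at its lowest located minimum at B3LYP-D3(BJ)/def2-SVP in the gas phase. And the two sides? The optimised minima yield a reaction energy that comes to -1.4 kcal/mol in electronic energy between the reactant and the product, each at its lowest located minimum at B3LYP-D3(BJ)/def2-SVP in the gas phase.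

Now keep those geometries and change the level alone. Take ωB97X-D/def2-SVP next. What do you get for the barrier? The single points yield a 34.5 kcal/mol barrier in electronic energy above the reactant at its lowest located minimum at ωB97X-D/def2-SVP//B3LYP-D3(BJ)/def2-SVP in the gas phase. With B3LYP-D3(BJ)/def2-SVP as the reference, ωB97X-D/def2-SVP//B3LYP-D3(BJ)/def2-SVP gives a barrier, counted from the reactant at its lowest located minimum, that is 3.3 kcal/mol higher, in electronic energy in the gas phase. For the two sides, this level has a reaction energy that comes to -1.2 kcal/mol in electronic energy between the reactant and the product, each at its lowest located minimum at ωB97X-D/def2-SVP//B3LYP-D3(BJ)/def2-SVP in the gas phase.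

Then take M06-2X/def2-TZVP. What is the barrier now? You find a 36.5 kcal/mol barrier in electronic energy above the reactant at its lowest located minimum at M06-2X/def2-TZVP//B3LYP-D3(BJ)/def2-SVP in the gas phase. With B3LYP-D3(BJ)/def2-SVP as the reference, M06-2X/def2-TZVP//B3LYP-D3(BJ)/def2-SVP gives a barrier, counted from the reactant at its lowest located minimum, that is 5.3 kcal/mol higher, in electronic energy in the gas phase. And for the two sides, the single points yield a reaction energy that comes to -0.2 kcal/mol in electronic energy between the reactant and the product, each at its lowest located minimum at M06-2X/def2-TZVP//B3LYP-D3(BJ)/def2-SVP in the gas phase.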